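Start with the groups at the reacting atoms in this step: `[H]/N=C(\C[C:7](=C)[NH2:1])[CH:4]=[O:6]>>[H]/N=C1\C[C:7](=C)[O:6][CH:4]1[NH2:1]`. C7 carries an amino group, N1, and a terminal methylene joined to it by a double bond, and you can call that end of the reactant an enamine. C4 and O6 make up an aldehyde group, with one hydrogen on C4. What lies between these two ends? Follow the chain from C7: a methylene link comes next, then an imine carbon whose nitrogen bears one hydrogen, and that imine carbon is bonded to C4. The steps of its class are taken from two public data sets and computed anew: those in which the same pattern of bonds between the same elements forms, breaks and changes in order.

Which bonds change here? Two bonds form, N1-C4 and C7-O6. One bond breaks, C7-N1. And C4-O6 drops to a single bond. Can you see how these four bonds connect? Walk around them and you pass N1, C4, O6 and C7, and back to N1. At the saddle point, those reacting atoms form a ring of four atoms.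

What about the rest of the molecule? The terminal double bond at C7 and the imine group are drawn alike on both sides, and neither side has a formal charge. Reactant and product are isomers.

What is new in the product? It holds a five-membered ring with one oxygen in it. In that ring, O6 links C4 and C7. C4 now bears the amino group and its one hydrogen, and C7 bears the terminal methylene.

On geometries from B3LYP-D3(BJ)/def2-SVP throughout: electronic energies in the gas phase, with barriers from the minimum at the reactant end of the path. At M06-2X/def2-TZVP this step's barrier is 67.3 kcal/mol, at ωB97M-V/def2-TZVP 64.9 kcal/mol: a move by -2.4 kcal/mol. For that change the class's median is -0.6 kcal/mol over 96 steps computed alike; eight of ten lie between -2.4 kcal/mol and +0.5 kcal/mol; this step lies at the lower edge of that span. Add the class's median to a barrier at M06-2X/def2-TZVP: in eight of ten or more of these steps the sum lay within 1.8 kcal/mol of the barrier at ωB97M-V/def2-TZVP; on a next step of the class allow for as much. For this step too the sum came within the allowance: 66.7 kcal/mol, 1.8 kcal/mol from its barrier at ωB97M-V/def2-TZVP; without the median added the miss is 2.4 kcal/mol; this step is one of the 96 steps counted.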